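Both reactions start from a five-membered ring of four nitrogen atoms and one carbon atom, and the two rings differ in one group on one nitrogen. In one reactant, `Fc1ccccc1-n1ncnn1`, that group is 2-fluorophenyl; in the other, `FC(F)n1ncnn1`, it is difluoromethyl. The 2-fluorophenyl group is joined to the ring through a carbon of a six-membered ring, and its fluorine stands on the neighbouring carbon of that ring. The difluoromethyl group is joined through a carbon that carries two fluorine atoms and one hydrogen.

With the atoms labelled, the 2-fluorophenyl reaction is drawn as `Fc1ccccc1-[n:2]1[n:4][cH:5][n:3][n:7]1>>Fc1ccccc1[N-:2][N+:4]#[CH:5].[N:3]#[N:7]` and the difluoromethyl reaction as `FC(F)[n:2]1[n:4][cH:5][n:3][n:7]1>>FC(F)[N-:2][N+:4]#[CH:5].[N:3]#[N:7]`. Two ring bonds break, C5-N3 and N2-N7. N3 and N7 leave as dinitrogen, and an open chain remains that runs from N2 through N4 to C5. The varied group sits on N2, an atom that loses a bond. C5-N3 does not touch N2: N4 stands between N2 and C5, and N7 stands between N2 and N3.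

How high is the barrier in each member? Does the group on N2 alter the bond at that atom, and does anything reach across the ring to C5-N3? The level is ωB97M-V/def2-TZVP//B3LYP-D3(BJ)/def2-SVP in the gas phase, the energies are given in electronic energy and a barrier is counted from the reactant at its lowest located minimum, unless something else is named. For the barrier, from the difluoromethyl member to the 2-fluorophenyl member the barrier in electronic energy above the reactant at its lowest located minimum at ωB97M-V/def2-TZVP//B3LYP-D3(BJ)/def2-SVP in the gas phase goes up by 2.3 kcal/mol, from 43.4 kcal/mol to 45.7 kcal/mol.

Now to the saddle point of each member. The bond orders are of Wiberg's kind, in the IAO basis, at B3LYP-D3(BJ)/def2-SVP. The varied group stands on N2. The next bond to ask about is N2-N7: how long is it at the transition state in the 2-fluorophenyl member, and how long in the difluoromethyl member? The same question then goes to C5-N3. How far have the two breaking bonds come, and how evenly do they change? The two members are about the same in the C5-N3 distance, the N2-N7 distance, the mean share of their change in bond order that the two breaking bonds have made and the synchronicity, all at the transition state. On the place of the saddle point along the path, the transition state is late in both members.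

Each path ends in dinitrogen, with N3 and N7 joined by a triple bond, and an open chain drawn with a triple bond between N4 and C5, a positive charge on N4 and a negative charge on N2. At that end of the path, the reaction energy in electronic energy between the separate, relaxed molecules of the two sides at ωB97M-V/def2-TZVP//B3LYP-D3(BJ)/def2-SVP in the gas phase for the difluoromethyl member, 16.3 kcal/mol, is lower than that for the 2-fluorophenyl member, 19.5 kcal/mol.

How far does the difference in barrier hang on the method? The barrier in electronic energy above the reactant at its lowest located minimum at B3LYP-D3(BJ)/def2-SVP in the gas phase for the difluoromethyl member, 37.8 kcal/mol, and that for the 2-fluorophenyl member, 37.5 kcal/mol, are about the same.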